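How far does the barrier of `[H]/N=[CH:8]/[CH:7](C[C:3](C)=[O:9])[NH2:5]>>[H]/N=[CH:8]/[C:3](C)(C/[CH:7]=[N:5]/[H])[OH:9]` depend on the kind of calculation, and what should I allow for on a next step of its kind?

Start with the bonds: C3-C8 and O9-H5 have to be made, C7-C8 and N5-H5 have to be broken. The steps classed with this one are steps that start from one molecule, taken from a public data set and computed anew; they share one pattern of bonds with it: a carbon-carbon bond forms, a hydrogen-oxygen bond forms, a carbon-carbon bond breaks, a hydrogen-nitrogen bond breaks, a carbon-nitrogen single bond becomes a double bond and a carbon-oxygen double bond becomes a single bond. In the steps of one class the same bonds change and the same ones share an atom; the members have at most 10 non-hydrogen atoms.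

The reactant is one open chain. C3 is a ketone carbon: it carries a methyl group, the doubly bonded O9 and a methylene group, and that methylene group joins it to C7. C7 carries one hydrogen, an amino group with N5, and C8, the carbon of an imine whose nitrogen bears one hydrogen. H5 is one of the two hydrogens on N5. At the saddle point the reacting atoms C3, C8, C7, N5, H5 and O9 form a ring of six atoms. In the product, C3 bears C8 and a hydroxyl group made of O9 and the former H5, and C3-O9 drops to a single bond. C7-N5 rises to a double bond, so C7 is a new imine carbon with one hydrogen, and N5 keeps one hydrogen.

On geometries from B3LYP-D3(BJ)/def2-SVP throughout: electronic energies in the gas phase, with barriers from the minimum at the reactant end of the path. Between B3LYP/def2-SVP and B3LYP-D3(BJ)/def2-SVP this step's barrier moves by -1.0 kcal/mol: from 63.0 kcal/mol to 62.0 kcal/mol. In its class, 60 steps computed alike, the same change comes to -0.8 kcal/mol in the median and to between -2.0 kcal/mol and +0.3 kcal/mol in eight of ten: this step lies inside that span. The class's median move, -0.8 kcal/mol, is smaller than the allowance, so it is the allowance that counts; take the barrier at B3LYP/def2-SVP of a next step computed alike and add the median of its class; the barrier at B3LYP-D3(BJ)/def2-SVP should lie within 1.2 kcal/mol of that: in the class itself that held for eight of ten or more of the steps. Taken as it is, this step's barrier at B3LYP/def2-SVP misses the one at B3LYP-D3(BJ)/def2-SVP by 1.0 kcal/mol; once the median is added the distance is 0.2 kcal/mol (the sum: 62.2 kcal/mol): within the allowance. This step belongs to the 60 steps counted.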